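At the sight of `O=[C:2]1[C@@H:5]2C[C@H](F)[C@@H:4]([CH:1]=[CH:9]2)[O:7]1>>O=[C:2]=[O:7].F[C@H]1C[CH:5]=[CH:9][CH:1]=[CH:4]1`, the forecaster thought of carbon dioxide as the fragment that would leave. The step drawn here, read from left to right, is a retro-Diels-Alder loss of carbon dioxide from the bicyclic adduct of a 2-pyrone and an alkene. What can be read off the drawing before any energy is asked for? The reactant has three bridges between C4 and C5: the lactone bridge of C2 and O7, the bridge of C1 and C9 joined by a double bond, and a saturated bridge of two carbons. One of those two carbons bears the fluorine and is bonded to C4. Two bonds must break, C5-C2 and C4-O7. O7-C2 rises to a double bond in the leaving fragment. The six-membered ring of the product has C5-C9 and C1-C4 as double bonds, and C9-C1 drops to a single bond.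

What would all this cost? The forecaster reasoned that so stable a fragment would drive the step, but that cleaving two sigma bonds would still have its price. It argued that the fluorine near C4 would withdraw electron density and discourage positive charge at C4 as the carbon-oxygen bond stretched. The forecaster concluded that the barrier should sit a little higher for that. How long would the two breaking bonds be at the top of the climb? The forecaster judged C4-O7 to be the weaker and more polar bond, and it expected that bond to be further along than C5-C2. It reasoned that both bonds would be stretched yet remain unbroken, and it concluded that the transition state would be central.

What does the path between the two sides look like? The saddle point has a single imaginary frequency of 557i cm-1. The path has a single stage.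

How long are the breaking bonds there? Take the carbon-carbon bond of the bridge: the optimised structures have C5-C2 measuring 1.53 Å at the reactant end of the path and C5-C2 measuring 1.81 Å at the transition state. The forecast of 2.05 Å for C5-C2 turned out 0.24 Å too long. For the carbon-oxygen bond the calculation has C4-O7 measuring 1.45 Å at the reactant end of the path and C4-O7 measuring 2.15 Å at the transition state. The forecast of 2.25 Å for C4-O7 turned out 0.10 Å too long, which counts as a hit.

A length alone leaves open how far a bond has really gone, so a second measure is needed. The charges are IAO charges and the bond orders are of Wiberg's kind, in the IAO basis, at B3LYP-D3(BJ)/def2-SVP. The optimised saddle point carries a C5-C2 bond order of 0.56 at the transition state and a C4-O7 bond order of 0.28. Around the ring it carries a C5-C9 bond order of 1.29, a C1-C4 bond order of 1.44 and a C9-C1 bond order of 1.43. In the leaving fragment stands an O7-C2 bond order of 1.52. How is the motion across the saddle point shared out? Of the stretching of the two breaking bonds in the imaginary mode, C5-C2 makes up 68%. And what is the position of the transition state along the path? C5-C2 has made 40% of its change in bond order at the transition state, and C4-O7 has made 69% of its change in bond order. On average the two breaking bonds stand at 55% of their change in bond order, with a synchronicity of 0.73 at the transition state. The blind forecast that the transition state would be central holds: the transition state is central.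

That leaves the energies, and they need a frame. The level is M06-2X/def2-TZVP//B3LYP-D3(BJ)/def2-SVP in the gas phase, the energies are given in electronic energy with zero-point energy and a barrier is counted from the reactant at its lowest located minimum, unless something else is named. What does the step yield from end to end? For the step as a whole the calculation arrives at a reaction energy of -8.2 kcal/mol in electronic energy with zero-point energy between the separate, relaxed molecules of the two sides at M06-2X/def2-TZVP//B3LYP-D3(BJ)/def2-SVP in the gas phase.

Does a surrounding medium shift the climb? The barrier, counted from the reactant at its lowest located minimum, falls by 1.8 kcal/mol on the way from the gas phase into a conductor-like polarizable continuum model of acetonitrile, at B3LYP-D3(BJ)/def2-SVP, in electronic energy. The other medium tried is toluene. The barrier, counted from the reactant at its lowest located minimum, moves by 0.9 kcal/mol on the way from the gas phase into a conductor-like polarizable continuum model of toluene, at B3LYP-D3(BJ)/def2-SVP, in electronic energy: the two values count as about the same.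

How much does the height of the barrier depend on the method chosen, and what is its value in the end? On the geometries optimised at B3LYP-D3(BJ)/def2-SVP, the saddle point's and those of the minima on both sides, the barrier in electronic energy with zero-point energy above the reactant at its lowest located minimum in the gas phase comes to 30.2 kcal/mol at B3LYP-D3(BJ)/def2-SVP, 29.6 kcal/mol at B3LYP-D3(BJ)/6-31G(d), 28.0 kcal/mol at B3LYP-D3(BJ)/def2-TZVP, 37.5 kcal/mol at ωB97M-V/def2-TZVP and 37.9 kcal/mol at M06-2X/def2-TZVP. The blind forecast of 33.0 kcal/mol for the barrier in electronic energy with zero-point energy above the reactant at its lowest located minimum at M06-2X/def2-TZVP//B3LYP-D3(BJ)/def2-SVP in the gas phase turned out 4.9 kcal/mol too low.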